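`C[C:2]1=[CH:6][CH:1]=[CH:3]C1.O=C(C(F)(F)F)[CH:7]=[CH2:8]`

A methyl group sits on C2 of the ring in `C[C:2]1=[CH:6][CH:1]=[CH:3]C1`, and C3 carries only hydrogen. A ring methylene joins C2 and C3, and the double bonds run between C2 and C6 and between C1 and C3. So C2 and C3 are the two ends of the diene, with C6 and C1 between them. In `O=C(C(F)(F)F)[CH:7]=[CH2:8]` the ketone carbonyl, with its trifluoromethyl group, sits on C7, and C8 is a bare methylene end.

Which ends can meet? Two pairings are open. In the ortho pairing C2-C7 and C3-C8 form, as in `C[C:2]1=[CH:6][CH:1]=[CH:3]C1.O=C(C(F)(F)F)[CH:7]=[CH2:8]>>C[C@@:2]12C[C@@H:3]([CH:1]=[CH:6]1)[CH2:8][C@H:7]2C(=O)C(F)(F)F`. In the meta pairing C2-C8 and C3-C7 form, as in `C[C:2]1=[CH:6][CH:1]=[CH:3]C1.O=C(C(F)(F)F)[CH:7]=[CH2:8]>>C[C@:2]12C[C@H:3]([CH:1]=[CH:6]1)[C@H:7](C(=O)C(F)(F)F)[CH2:8]2`. Either way C6-C1 rises to a double bond, while C2-C6, C1-C3 and C7-C8 drop to single bonds. At the transition state the reacting atoms form a ring of six atoms on every path. Each pairing comes as endo and as exo, which gives four paths: endo ortho, endo meta, exo ortho and exo meta.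

What might one foresee from these structures? The forecaster reasoned that the trifluoromethyl group would pull density through the carbonyl. It judged that the terminal C8 would be the most electrophilic carbon. The forecaster reasoned that the methyl group on C2 would enlarge the occupied orbital at C3. Pairing C3 with C8 should then be the better electronic match, with C2-C7 trailing. The forecaster expected that ortho would lie below meta for both endo and exo. It also expected that endo would lie below exo in both pairings. The forecaster argued that the endo arrangement would gain from the attraction of the acceptor for the diene. It expected that the gap between the pairings would exceed the gap between endo and exo. The forecaster expected that the barriers would rise from endo ortho through exo ortho and endo meta to exo meta.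

Barriers are counted from the separated molecules; unless something else is named they are given in electronic energy, in the gas phase, at ωB97M-V/def2-TZVP//B3LYP-D3(BJ)/def2-SVP. As for the ranking, the blind forecast that the barriers would rise in the order the endo ortho path, the exo ortho path, the endo meta path and the exo meta path holds as far as the calculation tells them apart: in rising order of the barrier in electronic energy above the separated molecules at ωB97M-V/def2-TZVP//B3LYP-D3(BJ)/def2-SVP in the gas phase: the endo ortho path, 5.3 kcal/mol; the endo meta path, 7.4 kcal/mol, and the exo ortho path, 7.4 kcal/mol, about the same; the exo meta path, 9.0 kcal/mol.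

How far has each new bond come at the saddle point? By bond order is meant the Wiberg bond order in the IAO basis, by charge the IAO charge, at B3LYP-D3(BJ)/def2-SVP. The optimised structures of the ortho pair have C2-C7 at 2.77 Å and C3-C8 at 2.02 Å at the transition state of the endo ortho path, and C2-C7 at 2.69 Å and C3-C8 at 2.02 Å at the transition state of the exo ortho path. At the transition state of the endo ortho path, C2-C7 is less advanced than C3-C8, and at the transition state of the exo ortho path, C2-C7 is less advanced than C3-C8. The meta pair has C2-C8 at 2.03 Å and C3-C7 at 2.57 Å at the transition state of the endo meta path, and C2-C8 at 2.05 Å and C3-C7 at 2.50 Å at the transition state of the exo meta path. C2-C8 is further along than C3-C7 at the transition state of the endo meta path, and at the transition state of the exo meta path, C3-C7 is less advanced than C2-C8. The transition state is early in all four paths.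

Now the two endo paths. The endo ortho path is favoured over the endo meta path, of the paths computed. In numbers, the barrier in electronic energy above the separated molecules at ωB97M-V/def2-TZVP//B3LYP-D3(BJ)/def2-SVP in the gas phase of the endo ortho path lies 2.1 kcal/mol below that of the endo meta path. The exo pair comes next, and for its ortho member the barrier in electronic energy above the separated molecules at ωB97M-V/def2-TZVP//B3LYP-D3(BJ)/def2-SVP in the gas phase of the endo ortho path lies 2.1 kcal/mol below that of the exo ortho path. For its meta member, the barrier in electronic energy above the separated molecules at ωB97M-V/def2-TZVP//B3LYP-D3(BJ)/def2-SVP in the gas phase of the endo ortho path lies 3.7 kcal/mol below that of the exo meta path. Across the series the calculation has a range of 3.7 kcal/mol between the lowest and the highest value of the barrier in electronic energy above the separated molecules at ωB97M-V/def2-TZVP//B3LYP-D3(BJ)/def2-SVP in the gas phase in the series.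

What do the two dienophile carbons carry at the saddle point? The ortho structure of the endo pair has a charge of -0.25 e on C7 at the transition state of the endo ortho path, beside a charge of -0.21 e on C8. Its meta partner has a charge of -0.23 e on C8 at the transition state of the endo meta path, beside a charge of -0.23 e on C7.

Each path ends at its own product. The product `C[C@@]12C=C[C@@H](C[C@H]1C(=O)C(F)(F)F)C2` comes with a reaction energy on the endo ortho path of -29.9 kcal/mol in electronic energy between the separate, relaxed molecules of the two sides at ωB97M-V/def2-TZVP//B3LYP-D3(BJ)/def2-SVP in the gas phase. The product `C[C@@]12C=C[C@@H](C1)[C@H](C(=O)C(F)(F)F)C2` comes with a reaction energy on the endo meta path of -31.2 kcal/mol in electronic energy between the separate, relaxed molecules of the two sides at ωB97M-V/def2-TZVP//B3LYP-D3(BJ)/def2-SVP in the gas phase. The product `C[C@@]12C=C[C@@H](C[C@@H]1C(=O)C(F)(F)F)C2` comes with a reaction energy on the exo ortho path of -30.8 kcal/mol in electronic energy between the separate, relaxed molecules of the two sides at ωB97M-V/def2-TZVP//B3LYP-D3(BJ)/def2-SVP in the gas phase. The product `C[C@]12C=C[C@H](C1)[C@H](C(=O)C(F)(F)F)C2` comes with a reaction energy on the exo meta path of -31.2 kcal/mol in electronic energy between the separate, relaxed molecules of the two sides at ωB97M-V/def2-TZVP//B3LYP-D3(BJ)/def2-SVP in the gas phase.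

A second set of barriers comes with the geometries themselves. That set holds a -2.0 kcal/mol barrier in electronic energy above the separated molecules at B3LYP-D3(BJ)/def2-SVP in the gas phase on the endo ortho path. Beside it stands a -0.5 kcal/mol barrier in electronic energy above the separated molecules at B3LYP-D3(BJ)/def2-SVP in the gas phase on the exo ortho path. The set also has a 1.3 kcal/mol barrier in electronic energy above the separated molecules at B3LYP-D3(BJ)/def2-SVP in the gas phase on the endo meta path. Its fourth member is a 2.1 kcal/mol barrier in electronic energy above the separated molecules at B3LYP-D3(BJ)/def2-SVP in the gas phase on the exo meta path.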